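On the ylide side of `[CH:4]#[N+:9][CH2-:5].c1ccc(C[C:7]#[CH:2])nc1>>c1ccc(C[C:7]2=[CH:2][CH2:5][N:9]=[CH:4]2)nc1`, C4 bears one hydrogen and C5 bears two, with no further substituent on either end; on the alkyne side, C2 bears one hydrogen and C7 bears a methylene group that leads to a pyridine ring. The step drawn here, read from left to right, is a 1,3-dipolar cycloaddition of a nitrile ylide to an alkyne. The ylide `[CH:4]#[N+:9][CH2-:5]` is a chain of three heavy atoms: C4 is joined to N9 by a triple bond, and N9, with a formal positive charge, is joined to C5, which has the formal negative charge. The alkyne `[CH:2]#[C:7]Cc1ccccn1` has its triple bond between C7 and C2, at the end of the chain, and its methylene group is attached to the ring carbon next to the ring nitrogen. Two bonds form. C4-C7 joins the ylide's one-hydrogen end to the alkyne carbon that bears the methylene group, and C5-C2 joins the ylide's methylene end to the terminal alkyne carbon. The product `[CH:4]1=[N:9][CH2:5][CH:2]=[C:7]1Cc1ccccn1` has a five-membered ring of C7, C2, C5, N9 and C4, with C7-C2 drawn as a double bond, N9 doubly bonded to C4, and no formal charges. Each barrier stands above the separated molecules; every barrier here is an electronic energy at B3LYP-D3(BJ)/def2-SVP; no structure was relaxed in a solvent model: each such model acts on the gas-phase geometries as they are. For this step the calculation gives a barrier of 6.1 kcal/mol in the gas phase and of 7.4 kcal/mol in a conductor-like polarizable continuum model of toluene, and the shift is +1.3 kcal/mol. Among the steps counted for the class, 305 in all, eight of ten shifts lie from +0.6 kcal/mol to +1.4 kcal/mol, around a median of +1.0 kcal/mol; this step, itself counted, lies within that span. For a further step that belongs to this class, to get the barrier in the conductor-like model of toluene, add 1.0 kcal/mol to the one in the gas phase, plus or minus 0.4 kcal/mol (so far does the span reach from its median); the margin tells how well the one medium's barrier can stand in for the other's, nothing on the continuum model's accuracy. This step's barrier by the rule is 6.1 kcal/mol plus 1.0 kcal/mol, which is 7.1 kcal/mol, beside 7.4 kcal/mol computed in the conductor-like model of toluene; the gap, 0.3 kcal/mol, lies inside the margin; with nothing added the gap would be 1.3 kcal/mol.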